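The groups at the reacting atoms can be read from the drawing itself: `C/[N:4]=[N+:8](\C)[N-:5]C(=O)C(F)(F)F.C[Se][CH:9]=[CH2:3]>>C[Se][C@@H:9]1[N:4](C)[N:8](C)[N:5](C(=O)C(F)(F)F)[CH2:3]1`. The step drawn here, read from left to right, is a 1,3-dipolar cycloaddition of an azimine to an alkene. In the azimine `C/[N:4]=[N+:8](\C)[N-:5]C(=O)C(F)(F)F`, three nitrogens form a chain running N4, N8, N5. N4, at one end of the chain, carries a methyl group and is drawn with a double bond to N8. N8, the middle atom, carries a second methyl group and the formal positive charge. N5, at the other end, carries the formal negative charge and a trifluoroacetyl group, attached through its carbonyl carbon. The alkene `[CH2:3]=[CH:9][Se]C` has a methylseleno group on C9, attached through selenium, and a hydrogen on the same carbon; its other alkene carbon, C3, is a methylene end. The product `C[Se][C@H:9]1[CH2:3][N:5](C(=O)C(F)(F)F)[N:8](C)[N:4]1C` is a single molecule with a saturated ring of five atoms, in the sequence C9, N4, N8, N5, C3. Two bonds form: N4-C9 is one new bond and N5-C3 is the other. No pair of atoms bonded on the reactant side is left unbonded on the product side. N4-N8 drops to a single bond, and C9-C3 drops to a single bond. Neither N8 nor N5 carries a formal charge in the product. C9 is a stereocentre there, bonded to selenium, N4, C3 and one hydrogen, and it is drawn with one defined configuration. Each reaction energy is taken between the separate, relaxed molecules of the two sides; both levels are run on one set of geometries, from B3LYP-D3(BJ)/def2-SVP; the comparison is of electronic energies in the gas phase. From B3LYP-D3(BJ)/def2-SVP to B3LYP-D3(BJ)/def2-TZVP this step's reaction energy goes from -45.2 kcal/mol to -33.9 kcal/mol; the shift is +11.3 kcal/mol. Over 232 counted steps of this class, the shift has its median at +10.0 kcal/mol; +8.5 kcal/mol to +11.5 kcal/mol holds eight of ten; this step, one of those counted, lies inside that span. On a further step of the class, the reaction energy at B3LYP-D3(BJ)/def2-TZVP is estimated as the one at B3LYP-D3(BJ)/def2-SVP plus 10.0 kcal/mol, allowing 1.5 kcal/mol, as far as that span reaches from the median; it is the shift's spread that the margin measures: how near either level comes to the true value is another matter. Applied to this step, the rule turns -45.2 kcal/mol into -35.2 kcal/mol (plus 10.0 kcal/mol); at B3LYP-D3(BJ)/def2-TZVP the calculation gives -33.9 kcal/mol; the difference, 1.3 kcal/mol, is inside the margin.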